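In `N#CC[C@@H:7]1[CH:8]=[CH:6][CH2:3][S@@:4](=O)[O:2]1>>N#CC/[CH:7]=[CH:8]/[CH:6]=[CH2:3].O=[S:4]=[O:2]`, two bonds have to break, C3-S4 and C7-O2, and no new bond joins atoms that were apart. As drawn, from left to right, this step is a retro-hetero-Diels-Alder loss of sulfur dioxide from a sultine to a diene. The sultine `N#CC[C@@H:7]1[CH:8]=[CH:6][CH2:3][S@@:4](=O)[O:2]1` is a six-membered ring of C7, C8, C6, C3, S4 and O2. C7 carries one hydrogen, the ring oxygen O2 and a cyanomethyl group, and C3 is a ring methylene between C6 and S4. S4 bears O2 and, outside the ring, a second oxygen drawn double-bonded to it. A double bond joins C8 and C6 in the ring. C7 and S4 are the stereocentres of the sultine; neither is a stereocentre on the product side. Two separate molecules stand there. The diene `[CH2:3]=[CH:6]/[CH:8]=[CH:7]/CC#N` is an open chain, its four diene carbons running C7, C8, C6, C3, with C3 as the terminal methylene. Sulfur dioxide `O=[S:4]=[O:2]` holds S4 and both oxygens. C3-C6 rises to a double bond. C8-C7 rises to a double bond, drawn trans, with the cyanomethyl group opposite C6. C6-C8 drops to a single bond, the link between the two new double bonds. O2-S4 rises to a double bond. Electronic energies in the gas phase are used throughout; each reaction energy is taken between the separate, relaxed molecules of the two sides; only the level of the energy changes: the geometries are those of B3LYP-D3(BJ)/def2-SVP. At M06-2X/def2-TZVP this step's reaction energy is 11.0 kcal/mol; at ωB97M-V/def2-TZVP it is 9.2 kcal/mol, a shift of -1.8 kcal/mol. In this class, with 326 steps counted, the median shift is -2.0 kcal/mol, with eight of ten between -2.5 kcal/mol and -1.1 kcal/mol; among those counted, this step lies inside that span. For a further step in this class, the class's rule gives its reaction energy at ωB97M-V/def2-TZVP as the one at M06-2X/def2-TZVP less 2.0 kcal/mol, give or take 0.9 kcal/mol, that span's farthest reach from its median; the margin is on the shift between the two levels alone, not on how accurate either level is. On this step: 11.0 kcal/mol less 2.0 kcal/mol gives 9.0 kcal/mol, against 9.2 kcal/mol at ωB97M-V/def2-TZVP, a gap of 0.2 kcal/mol, inside the margin.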